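The bonds to be made and broken come straight from the labelled drawing: `[N-:5]=[N+:3]=[O:8].CC(=O)O[C:6]1=[CH:7]CCCC1>>CC(=O)O[C@:6]12CCCC[C@H:7]1[N:5]=[N:3][O:8]2`. As drawn, from left to right, this step is a 1,3-dipolar cycloaddition of nitrous oxide to an alkene. O8-C6 and N5-C7 are the two new bonds on the product side. C6-C7 drops to a single bond, and O8-N3 drops to a single bond. No pair of bonded atoms comes apart outright, and no atom leaves. On the left, nitrous oxide is a three-atom chain running N5, N3, O8, drawn with a negative charge on N5, a positive charge on N3 and a double bond on each side of N3. Its partner is cyclohexenyl acetate, a six-membered carbon ring with its double bond between C6 and C7. C6 carries the acetate oxygen, and C7 carries one hydrogen. On the right stands a single neutral molecule with two fused rings: the six-membered carbon ring and a new five-membered ring of C6, O8, N3, N5 and C7, the two sharing C6-C7. The product is drawn with a double bond between N5 and N3. C6 now bears both the acetate oxygen and O8, and C7 bears N5 beside its hydrogen. Both carbons are drawn as stereocentres. Reaction energies are differences between the separate, relaxed molecules of the two sides; the two levels differ in how the energy is computed, not in the structures: the geometries are those of B3LYP-D3(BJ)/def2-SVP; the comparison is of electronic energies in the gas phase. The reaction energy of this step is -11.7 kcal/mol at B3LYP-D3(BJ)/def2-SVP, -17.5 kcal/mol at ωB97M-V/def2-TZVP, a shift of -5.8 kcal/mol. Over 152 counted steps of this class, the median shift is -5.0 kcal/mol and eight of ten fall between -6.2 kcal/mol and -3.9 kcal/mol; among those counted, this step lies inside that span. With a further step of this class in hand, take 5.0 kcal/mol off its reaction energy at B3LYP-D3(BJ)/def2-SVP to estimate the one at ωB97M-V/def2-TZVP, with a margin of 1.2 kcal/mol (how far that span reaches from its median); the margin is on the shift between the two levels alone, not on how accurate either level is. On this step: -11.7 kcal/mol less 5.0 kcal/mol gives -16.7 kcal/mol; the calculation at ωB97M-V/def2-TZVP has -17.5 kcal/mol, a gap of 0.8 kcal/mol, inside the margin.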